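`CC(C)(C)[C:9]1=[C:3](Cl)[CH2:6][O:5][C:2](=O)[CH2:4]1`

I start with the ring. It has six atoms: C9, C3, C6, O5, C2 and C4. A tert-butyl group stands on C9 and a chlorine on C3, and these two carbons share the ring's double bond. C6 is a methylene carbon, bonded to C3 and to the ring oxygen O5. C2 is the carbonyl carbon, and C4 is a second methylene carbon between C2 and C9. Here is the step: `CC(C)(C)[C:9]1=[C:3](Cl)[CH2:6][O:5][C:2](=O)[CH2:4]1>>CC(C)(C)[C:9]([C:3](Cl)=[CH2:6])=[CH2:4].O=[C:2]=[O:5]`.

The step drawn here, read from left to right, is a retro-hetero-Diels-Alder loss of carbon dioxide from a 3,6-dihydro-2-pyranone to a diene.

I read the changes off the drawing. Two bonds break, C4-C2 and C6-O5. C4-C9 rises to a double bond, C3-C6 rises to a double bond, and C9-C3 drops to a single bond. O5-C2 rises to a double bond, and carbon dioxide leaves.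

Three things are open. How high is the saddle point above the ring? How far does that number move as I go from one kind of energy to the next? From which minimum do I count?

What follows is electronic energy at ωB97M-V/def2-TZVP on geometries from B3LYP-D3(BJ)/def2-SVP in the gas phase wherever nothing else is named, with each barrier counted from the reactant at its lowest located minimum.

I begin with the bare climb. The calculation gives a barrier in electronic energy above the reactant at its lowest located minimum at ωB97M-V/def2-TZVP//B3LYP-D3(BJ)/def2-SVP in the gas phase that comes to 45.6 kcal/mol.

Now I walk through the kinds of energy, one at a time. Zero-point energy is the first addition. I write down a barrier in electronic energy with zero-point energy above the reactant at its lowest located minimum at ωB97M-V/def2-TZVP//B3LYP-D3(BJ)/def2-SVP in the gas phase that comes to 43.3 kcal/mol. Enthalpy is the next stop. Here I hold a barrier in enthalpy above the reactant at its lowest located minimum at ωB97M-V/def2-TZVP//B3LYP-D3(BJ)/def2-SVP in the gas phase that comes to 43.3 kcal/mol. Free energy comes after that. I now have a barrier in free energy (harmonic, 1 atm) above the reactant at its lowest located minimum at ωB97M-V/def2-TZVP//B3LYP-D3(BJ)/def2-SVP in the gas phase that comes to 43.9 kcal/mol.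

The soft vibrations need a word. Low modes after Grimme means that each vibration's entropy lies between that of a harmonic oscillator and that of a free rotor, the softer the vibration the closer to the rotor, while zero-point energy and enthalpy stay harmonic. With that treatment I get a barrier in free energy (low modes after Grimme, 1 atm) above the reactant at its lowest located minimum at ωB97M-V/def2-TZVP//B3LYP-D3(BJ)/def2-SVP in the gas phase that comes to 43.6 kcal/mol.

The standard state is the last switch. I take a barrier in free energy (harmonic, 1 M) above the reactant at its lowest located minimum at ωB97M-V/def2-TZVP//B3LYP-D3(BJ)/def2-SVP in the gas phase that comes to 43.9 kcal/mol. Beside it I set a barrier in free energy (low modes after Grimme, 1 M) above the reactant at its lowest located minimum at ωB97M-V/def2-TZVP//B3LYP-D3(BJ)/def2-SVP in the gas phase that comes to 43.6 kcal/mol.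

Now the starting point. One molecule stands left of the arrow, so there are no two partners to count from. The minimum at the reactant end of the path is a starting point of its own. That start carries a barrier in electronic energy above the minimum at the reactant end of the path at ωB97M-V/def2-TZVP//B3LYP-D3(BJ)/def2-SVP in the gas phase that comes to 45.6 kcal/mol.

Where does the step lead? Two products stand on the right, the diene and carbon dioxide.

The step has a reaction energy of -1.2 kcal/mol in electronic energy between the minima at the two ends of the path at ωB97M-V/def2-TZVP//B3LYP-D3(BJ)/def2-SVP in the gas phase.

I note a reaction energy of -1.4 kcal/mol in electronic energy between the minima at the two ends of the path at B3LYP-D3(BJ)/def2-SVP in the gas phase.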